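`O=[c:4]1[o:6][n:1][c:3](-[c:7]2ccccc2Br)[o:8]1>>O=[C:4]=[O:6].Brc1cccc[c:7]1[N:1]=[C:3]=[O:8]`

`O=[c:4]1[o:6][n:1][c:3](-[c:7]2ccccc2C(F)F)[o:8]1>>O=[C:4]=[O:6].FC(F)c1cccc[c:7]1[N:1]=[C:3]=[O:8]`

One class holds both reactions shown: taken from left to right as drawn, either one is a loss of carbon dioxide from a dioxazolone to an isocyanate (the Lossen type).

The bromo member and the difluoromethyl member differ in one group on the benzene ring: a bromine atom in the bromo member, a difluoromethyl group in the difluoromethyl member. The left-hand side of each reaction holds a single molecule, a dioxazolone whose five-membered ring consists of C4, O6, N1, C3 and O8. C4 carries an exocyclic carbonyl oxygen, and C3 is bonded to the benzene ring through C7. The right-hand side holds two molecules: carbon dioxide, built from C4, O6 and the exocyclic oxygen, and an aryl isocyanate, in which the chain of N1, C3 and O8 is attached to C7. The bond changes are identical in the two members. One bond forms, C7-N1, which the left-hand side lacks. Three bonds of the left-hand side are gone: C7-C3, N1-O6 and C4-O8. C3-O8 rises to a double bond in the isocyanate, and O6-C4 rises to a double bond in carbon dioxide. The changed group is bonded to the ring carbon adjacent to C7, on both sides of the reaction. It therefore sits next to an atom whose bonds change: ortho to the C3 substituent in the dioxazolone and ortho to N1 in the isocyanate.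

The same structures, those optimised at B3LYP-D3(BJ)/def2-SVP, are used at both levels; for both members the reaction energy is taken between the separate, relaxed molecules of the two sides, right-hand side less left-hand side; what is compared throughout is the electronic reaction energy in the gas phase; which member has the lower, that is the more negative, reaction energy is said only for differences above 1.0 kcal/mol. The bromo member has a reaction energy of -44.9 kcal/mol at M06-2X/def2-TZVP, the difluoromethyl member one of -42.0 kcal/mol; the two differ by 2.9 kcal/mol, with the bromo member the lower. The bromo member's reaction energy at ωB97M-V/def2-TZVP amounts to -43.3 kcal/mol, the difluoromethyl member's to -40.2 kcal/mol: the bromo member is lower in reaction energy by 3.1 kcal/mol. On paper, the difluoromethyl member's reaction forwards and the bromo member's backwards add up to an exchange, whose energy is the difluoromethyl member's reaction energy less the bromo member's. As the level changes, the bromo member's reaction energy shifts by +1.6 kcal/mol, the difluoromethyl member's by +1.8 kcal/mol; with its sign, the difference is +2.9 kcal/mol before and +3.1 kcal/mol after the change, 0.2 kcal/mol apart. For 269 pairs from 190 reactions of the class, one reaction energy shifts by 1.6 kcal/mol and a pair's difference by 0.1 kcal/mol (median sizes); in eight pairs out of ten the difference changes by 0.3 kcal/mol at most; for the 112 pairs that can be ranked at M06-2X/def2-TZVP, the ranking at ωB97M-V/def2-TZVP is the same in 106, reversed in none and too close to call in 6; that count includes this pair. On a further pair from this class, no correction is applied: the difference at M06-2X/def2-TZVP is taken over at ωB97M-V/def2-TZVP, and eight times out of ten that misses by 0.3 kcal/mol or less; in 106 of the 112 ranked pairs the lower member stays the same; the 0.1 kcal/mol of a difference compares with 1.6 kcal/mol for a reaction energy on its own: at least double; the accuracy of either level is not what these counts test. For this pair the rule is off by 0.2 kcal/mol, a miss within the 0.3 kcal/mol that covers eight pairs in ten; the ranking is the same both times: the bromo member lies lower at M06-2X/def2-TZVP and at ωB97M-V/def2-TZVP.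

How often such an estimate holds was counted on some computed cases of the class; for further cases it may hold less often.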